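I start with the drawing: `C=[C:1]([O:8]C)/[CH:7]=[CH:2]\N>>C=[C:1]=[CH:7][C@@H:2](N)[O:8]C`. On the left, C1 carries three things: a methoxy group through O8, a terminal methylene and C7. C7 is double-bonded to C2, and C2 carries an amino group. So the methoxy group and the amino group stand at the two ends of the chain C1, C7, C2.

Now the right side. O8 sits on C2, beside the amino group, and C2 is drawn as a stereocentre. C1 has lost its oxygen and carries double bonds on both sides.

I list the changes. C2-O8 forms. C1-O8 breaks. C7-C2 drops to a single bond. C1-C7 rises to a double bond. All four belong to this one step, and the methoxy group ends up on the other side of C7. At the saddle point the reacting atoms form a ring of four atoms.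

The saddle point and the minima on both sides were optimised at B3LYP-D3(BJ)/def2-SVP. Every other level here is a single point on those geometries. I have three questions. How high is the barrier? What is the reaction energy? How far do these values differ from level to level?

I need a convention before any energy. The level is B3LYP-D3(BJ)/def2-SVP in the gas phase and the energies are given in electronic energy, unless something else is named; a barrier is counted from the minimum at the reactant end of the path.

I begin with the level of the optimisation. The four-membered saddle point stands at a barrier of 73.6 kcal/mol in electronic energy above the minimum at the reactant end of the path at B3LYP-D3(BJ)/def2-SVP in the gas phase. Beside it I write a 20.9 kcal/mol reaction energy in electronic energy between the minima at the two ends of the path at B3LYP-D3(BJ)/def2-SVP in the gas phase.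

Next I take away the dispersion term and keep the basis set. This single point gives a barrier of 73.7 kcal/mol in electronic energy above the minimum at the reactant end of the path at B3LYP/def2-SVP//B3LYP-D3(BJ)/def2-SVP in the gas phase. For the two ends of the step I note a 20.0 kcal/mol reaction energy in electronic energy between the minima at the two ends of the path at B3LYP/def2-SVP//B3LYP-D3(BJ)/def2-SVP in the gas phase. At B3LYP-D3(BJ)/def2-SVP, in electronic energy, the D3(BJ) dispersion term moves the barrier, counted from the minimum at the reactant end of the path, by 0.1 kcal/mol, which counts as about the same.

Now I change the name of the method and the basis set at once, to M06-2X/def2-TZVP. What does the saddle point cost there? The calculation gives a barrier of 79.2 kcal/mol in electronic energy above the minimum at the reactant end of the path at M06-2X/def2-TZVP//B3LYP-D3(BJ)/def2-SVP in the gas phase. The step as a whole comes to a 17.4 kcal/mol reaction energy in electronic energy between the minima at the two ends of the path at M06-2X/def2-TZVP//B3LYP-D3(BJ)/def2-SVP in the gas phase. I record the shift. Set against B3LYP-D3(BJ)/def2-SVP, M06-2X/def2-TZVP//B3LYP-D3(BJ)/def2-SVP raises the barrier, counted from the minimum at the reactant end of the path, by 5.6 kcal/mol, both in electronic energy in the gas phase.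

One level remains. I ask it the same questions. The saddle point now carries a barrier of 74.3 kcal/mol in electronic energy above the minimum at the reactant end of the path at ωB97M-V/def2-TZVP//B3LYP-D3(BJ)/def2-SVP in the gas phase. For the whole step I get a 16.6 kcal/mol reaction energy in electronic energy between the minima at the two ends of the path at ωB97M-V/def2-TZVP//B3LYP-D3(BJ)/def2-SVP in the gas phase. Last comes the shift. Set against B3LYP-D3(BJ)/def2-SVP, ωB97M-V/def2-TZVP//B3LYP-D3(BJ)/def2-SVP moves the barrier, counted from the minimum at the reactant end of the path, by 0.8 kcal/mol, which counts as about the same, both in electronic energy in the gas phase.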